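In the ketene `O=[C:2]=[C:7](F)F`, C7 bears two fluorine atoms and is double-bonded to C2, which is also double-bonded to the oxygen atom. In the alkyne `CC(=O)[C:6]#[C:4]C(F)(F)F`, both ends of the triple bond C4-C6 are substituted: an acetyl group sits on C6, with its carbonyl carbon directly attached, and a trifluoromethyl group sits on C4. Neither alkyne carbon carries a hydrogen atom. The reaction as drawn is `O=[C:2]=[C:7](F)F.CC(=O)[C:6]#[C:4]C(F)(F)F>>CC(=O)[C:6]1=[C:4](C(F)(F)F)[C:2](=O)[C:7]1(F)F`. The step drawn here, read from left to right, is a [2+2] cycloaddition of a ketene with an alkyne to a cyclobutenone. Two bonds form between the two molecules. C7-C6 forms, joining the difluorinated carbon to the acetyl-bearing alkyne carbon, and C2-C4 forms, joining the carbon that bears the oxygen to the alkyne carbon that bears the trifluoromethyl group. C7-C2 drops to a single bond, and C4-C6 drops to a double bond. The product `CC(=O)[C:6]1=[C:4](C(F)(F)F)[C:2](=O)[C:7]1(F)F` contains a new four-membered carbocycle of C2, C4, C6 and C7. In that ring C7 is a saturated carbon with its two fluorine atoms, bonded to C2 and C6; C2 is a ketone carbon standing between C7 and C4; and C4 and C6 are the two alkene carbons, bearing the trifluoromethyl and acetyl groups. In this class two molecules meet at the saddle point; its barriers here are measured from the separated molecules, at B3LYP-D3(BJ)/def2-SVP, on that level's own geometries and harmonic frequencies, each gas ideal at 1 atm, 298.15 K. To reach a free energy of activation the electronic barrier is corrected for zero-point energy, for thermal enthalpy and, through minus the temperature times its change, for entropy. This step's barrier is 4.6 kcal/mol in electronic energy and 17.4 kcal/mol in free energy: a correction of +12.8 kcal/mol. Taken alone the entropy term amounts to +12.8 kcal/mol; joining two freely moving molecules into one unit at the saddle point trades translation and rotation for vibration. The class is counted over 102 steps: their median correction is +12.4 kcal/mol, and four in five of them fall between +10.4 kcal/mol and +14.0 kcal/mol; the step told here lies inside that range. On a further step of the class add 12.4 kcal/mol to the electronic barrier and keep a margin of 2.0 kcal/mol: that held in at least four of five counted steps. 4.6 kcal/mol plus 12.4 kcal/mol makes 17.0 kcal/mol; computed: 17.4 kcal/mol; the gap, 0.4 kcal/mol, lies inside the margin.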